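`FC(F)[C:9]#[N+:3][S-:2].C[C:8](C)=[N:1]CC#N`

Which end of the dipole takes carbon C8 of its partner, the carbon C9 or the sulfur S2?

The dipole is `FC(F)[C:9]#[N+:3][S-:2]`. Read along the chain: a difluoromethyl group sits on C9, C9 is triply bonded to N3, and N3 is bonded to S2. The formal positive charge stands on N3 and the formal negative charge on S2. The two ends of this chain are C9 and S2, with N3 between them. The partner is `C[C:8](C)=[N:1]CC#N`. Its reacting unit is the double bond between C8 and N1. Two methyl groups sit on C8, and N1 bears a cyanomethyl group. The cyano group of that substituent stands outside the bonds that change as drawn.

Two ends meet two ends, and that leaves two ways of pairing them. Either way the product holds a five-membered ring.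

The carbon to dipole carbon path: this way round is one of two ways in which these two partners could add; calculation alone does not settle which way such partners take in an experiment. Drawn in full, it is `FC(F)[C:9]#[N+:3][S-:2].C[C:8](C)=[N:1]CC#N>>C[C:8]1(C)[C:9](C(F)F)=[N:3][S:2][N:1]1CC#N`, and its product is `C[C:8]1(C)[C:9](C(F)F)=[N:3][S:2][N:1]1CC#N`. Here C9-C8 forms and S2-N1 forms. C8-N1 drops to a single bond, and C9-N3 drops to a double bond. In this ring S2 sits between N3 and N1, and C9 sits between N3 and C8.

The carbon to dipole sulfur path pairs the ends the other way round: `FC(F)[C:9]#[N+:3][S-:2].C[C:8](C)=[N:1]CC#N>>C[C:8]1(C)[S:2][N:3]=[C:9](C(F)F)[N:1]1CC#N`, with the product `C[C:8]1(C)[S:2][N:3]=[C:9](C(F)F)[N:1]1CC#N`. Here C9-N1 forms and S2-C8 forms. N1-C8 drops to a single bond, and C9-N3 drops to a double bond. In this ring S2 sits between N3 and C8, and C9 sits between N3 and N1.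

Two questions stay open. In what follows, by bond order is meant the Wiberg bond order in the IAO basis, at B3LYP-D3(BJ)/def2-SVP. How far has each new bond come at its transition state? And what barrier does each path show from the shared starting point?

Take the pair C9-C8 and S2-N1. The optimised structure has C9-C8 at 2.14 Å and S2-N1 at 2.52 Å at the transition state of the carbon to dipole carbon path. How much of each bond is there at that point? C9-C8 has covered 38% of the way to its product bond order, and S2-N1 has covered 31% of the way to its product bond order.

Now the pair C9-N1 and S2-C8. The optimised structure has C9-N1 at 1.99 Å and S2-C8 at 3.24 Å at the transition state of the carbon to dipole sulfur path. The same question applies here. C9-N1 has covered 29% of the way to its product bond order, and S2-C8 has covered 10% of the way to its product bond order.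

That leaves the barriers. Both paths start from the same two molecules, which gives them one common zero. Barriers are counted from the separated molecules; unless something else is named they are given in electronic energy, in the gas phase, at ωB97M-V/def2-TZVP//B3LYP-D3(BJ)/def2-SVP. Setting one path beside the other, going from the carbon to dipole sulfur path to the carbon to dipole carbon path raises the barrier in electronic energy above the separated molecules at ωB97M-V/def2-TZVP//B3LYP-D3(BJ)/def2-SVP in the gas phase by 12.8 kcal/mol, from 0.5 kcal/mol to 13.3 kcal/mol. On these barriers, the carbon to dipole sulfur path is favoured over the carbon to dipole carbon path, of the paths computed.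

What sets the two transition states apart? Their position along the path comes up for a start: the transition state is early in both paths.

Which of the two new bonds has come further in the saddle point of the sulfur path? At the transition state of the carbon to dipole sulfur path, S2-C8 is less advanced than C9-N1.

What of the two rings, measured against the separate molecules? The reaction energy in electronic energy between the separate, relaxed molecules of the two sides at ωB97M-V/def2-TZVP//B3LYP-D3(BJ)/def2-SVP in the gas phase on the carbon to dipole sulfur path, -53.3 kcal/mol, is lower than that on the carbon to dipole carbon path, -42.6 kcal/mol.

One last comparison puts the same two saddle points side by side: the barrier in electronic energy above the separated molecules at B3LYP-D3(BJ)/def2-SVP in the gas phase on the carbon to dipole sulfur path, -6.3 kcal/mol, is lower than that on the carbon to dipole carbon path, 7.0 kcal/mol.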